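The bonds to be made and broken in `C[N+:7](C)(C)[N-:1][C:6](=O)[CH:4]1CC1>>C[N:7](C)C.O=[C:6]=[N:1][CH:4]1CC1` are C4-N1, which forms, and C4-C6 and N1-N7, which break. As drawn, from left to right, this step is a Curtius-type rearrangement of an N-acyl aminimide, the carbon group passing from the acyl carbon to nitrogen as the tertiary amine leaves. The reactant `C[N+:7](C)(C)[N-:1][C:6](=O)[CH:4]1CC1` is a neutral molecule that carries two opposite formal charges on adjacent nitrogen atoms. N7 bears three methyl groups and the positive charge. N1 bears the negative charge and has two neighbours, N7 and the carbonyl carbon C6. Besides its oxygen and N1, C6 is bonded to C4, a carbon of a three-membered ring that bears one hydrogen and two ring methylene groups. The step gives two separate molecules, and neither carries a formal charge. One is trimethylamine, `C[N:7](C)C`, with N7 as its neutral amine nitrogen. The other is cyclopropyl isocyanate, `O=[C:6]=[N:1][CH:4]1CC1`, where the ring carbon C4 now bears N1 in place of C6. In it, C6-N1 rises to a double bond, and C6 stands between two double bonds, one to N1 and one to oxygen. Electronic energies in the gas phase, barriers from the reactant at its lowest located minimum; both levels on geometries from B3LYP-D3(BJ)/def2-SVP. This step's barrier reads 37.0 kcal/mol at B3LYP-D3(BJ)/def2-SVP and 40.6 kcal/mol at ωB97M-V/def2-TZVP, a move by +3.6 kcal/mol. In its class, 33 steps computed alike, the same change comes to +3.9 kcal/mol in the median and to between +3.6 kcal/mol and +5.6 kcal/mol in eight of ten: this step lies at the lower edge of that span. The ωB97M-V/def2-TZVP barrier of a next step computed alike is estimated from its B3LYP-D3(BJ)/def2-SVP barrier by adding the class's median, and 1.7 kcal/mol is the allowance: in the class itself that held for eight of ten or more of the steps. By themselves this step's two barriers differ by 3.6 kcal/mol; the class's median added gives a sum of 40.9 kcal/mol, 0.3 kcal/mol away: within the allowance. This step is one of the 33 steps counted.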